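The question is how high the barrier lies on each of the three cycloadditions open to `C#[N+][NH-]` and `C=CCN1C(=O)C=CC1=O`, and how their transition states compare.

The three-atom reactant `[CH:1]#[N+:2][NH-:10]` is a chain of C1, N2 and N10. It has one hydrogen on C1, one hydrogen on N10, a positive formal charge on N2 and a negative formal charge on N10. The other reactant has two carbon-carbon double bonds. In `O=C1C=CC(=O)N1C[CH:5]=[CH2:8]` the labels mark the allyl arm on the ring nitrogen: C5 is the internal carbon, joined to the methylene group that leads to that nitrogen, and C8 is the terminal methylene carbon, which bears no substituent. In `C=CCN1C(=O)[CH:4]=[CH:7]C1=O` the labels mark the double bond inside the five-membered ring: C4 and C7 each carry one hydrogen, and each is bonded to a carbonyl carbon.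

Three paths branch from these structures. On path 1, C1-C8 and N10-C5 form: `[CH:1]#[N+:2][NH-:10].O=C1C=CC(=O)N1C[CH:5]=[CH2:8]>>O=C1C=CC(=O)N1C[C@H:5]1[NH:10][N:2]=[CH:1][CH2:8]1`. Path 3 uses the ring double bond, with C1-C4 and N10-C7 as the new bonds: `[CH:1]#[N+:2][NH-:10].C=CCN1C(=O)[CH:4]=[CH:7]C1=O>>C=CCN1C(=O)[C@H:4]2[CH:1]=[N:2][NH:10][C@H:7]2C1=O`. Path 2 returns to the allyl double bond with its two ends exchanged, and C1-C5 and N10-C8 are the new bonds: `[CH:1]#[N+:2][NH-:10].O=C1C=CC(=O)N1C[CH:5]=[CH2:8]>>O=C1C=CC(=O)N1C[C@@H:5]1[CH:1]=[N:2][NH:10][CH2:8]1`. On every path two bonds form, and the reacting atoms make a ring of five atoms at the transition state. The products are `O=C1C=CC(=O)N1C[C@@H]1CC=NN1`, `C=CCN1C(=O)[C@H]2C=NN[C@H]2C1=O` and `O=C1C=CC(=O)N1C[C@@H]1C=NNC1`, in the same order. Path 3 leaves the allyl arm as it is, and paths 1 and 2 leave the ring double bond as it is.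

The forecaster expected that path 3 would have the lowest barrier. It reasoned that the two carbonyl groups beside C4 and C7 would pull electron density out of that double bond. It thought that this would lower the empty orbital to suit a nucleophilic three-atom partner. The forecaster argued that the allyl double bond would be markedly less reactive for want of any withdrawing group. The forecaster reasoned that C1 would carry the larger orbital coefficient. The forecaster judged that C1 should pair with the unsubstituted C8 while the slimmer N10 should take C5. The forecaster expected that path 2 would have the highest barrier of the three.

The level is ωB97M-V/def2-TZVP//B3LYP-D3(BJ)/def2-SVP in the gas phase and the energies are given in electronic energy, unless something else is named; a barrier is counted from the separated molecules. The blind forecast that the barriers would rise in the order path 3, path 1 and path 2 holds: in rising order of the barrier in electronic energy above the separated molecules at ωB97M-V/def2-TZVP//B3LYP-D3(BJ)/def2-SVP in the gas phase: path 3, -0.3 kcal/mol; path 1, 4.6 kcal/mol; path 2, 6.6 kcal/mol.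

Next come the transition states, path by path, beginning with the distances between the atoms that bond. Bond orders are Wiberg bond orders in the IAO basis, at B3LYP-D3(BJ)/def2-SVP. The saddle point of path 1 has 2.29 Å for C1-C8 and 2.41 Å for N10-C5 at the transition state of path 1, along with a synchronicity of 0.91 at the transition state of path 1. At this point, the two forming bonds have made 26% of their change in bond order on average at the transition state of path 1.

On path 3 the optimised structure has 2.32 Å for C1-C4 and 2.38 Å for N10-C7 at the transition state of path 3, along with a synchronicity of 0.93 at the transition state of path 3. At the transition state of path 3, C1-C4 and N10-C7 are about equally far along, and the two forming bonds have made 23% of their change in bond order on average at the transition state of path 3.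

Path 2 has 2.34 Å for C1-C5 and 2.36 Å for N10-C8 at the transition state of path 2, along with a synchronicity of 0.98 at the transition state of path 2. At the transition state of path 2, C1-C5 and N10-C8 are about equally far along, and the two forming bonds have made 25% of their change in bond order on average at the transition state of path 2. The transition state is early in all three paths.

Now the gaps between the barriers. The barrier in electronic energy above the separated molecules at ωB97M-V/def2-TZVP//B3LYP-D3(BJ)/def2-SVP in the gas phase of path 1 lies 4.9 kcal/mol above that of path 3. Path 3 is favoured over path 1, of the paths computed. The remaining gap concerns the exchanged orientation on the allyl arm: the barrier in electronic energy above the separated molecules at ωB97M-V/def2-TZVP//B3LYP-D3(BJ)/def2-SVP in the gas phase of path 3 lies 6.9 kcal/mol below that of path 2.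

Turning from the saddle points to the products, in rising order of the reaction energy in electronic energy between the separate, relaxed molecules of the two sides at ωB97M-V/def2-TZVP//B3LYP-D3(BJ)/def2-SVP in the gas phase: path 1, -72.1 kcal/mol; path 3, -70.6 kcal/mol, and path 2, -70.2 kcal/mol, about the same.

A second set of barriers stands beside the first. Path 1 has a -0.4 kcal/mol barrier in electronic energy above the separated molecules at B3LYP-D3(BJ)/def2-SVP in the gas phase on path 1. Path 3 shows a -3.9 kcal/mol barrier in electronic energy above the separated molecules at B3LYP-D3(BJ)/def2-SVP in the gas phase on path 3. Path 2 comes to a 2.6 kcal/mol barrier in electronic energy above the separated molecules at B3LYP-D3(BJ)/def2-SVP in the gas phase on path 2.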